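Which bonds have to be made and which broken is read from the atom labels of `C=C/[CH:4]=[N+:5](/C)[O-:8].COC[N:3]=[CH2:1]>>C=C[C@@H:4]1[N:5](C)[O:8][N:3](COC)[CH2:1]1`. The step drawn here, read from left to right, is a 1,3-dipolar cycloaddition of a nitrone to an imine. This way round is one of two ways in which these two partners could add; calculation alone does not settle which way such partners take in an experiment. C4-C1 forms between the nitrone's carbon and the methylene end of the imine, and O8-N3 forms between the nitrone's oxygen and the imine's nitrogen. No bond is lost outright: C4-N5 drops to a single bond, and C1-N3 drops to a single bond. In the nitrone, C4 carries one hydrogen and a vinyl group, N5 carries a methyl group and the formal positive charge, and O8 carries the formal negative charge. In the imine, C1 carries two hydrogens and N3 carries a methoxymethyl group. The product is an uncharged five-membered ring of C4, N5, O8, N3 and C1, in which O8 is bonded to both nitrogens. C4 is a stereocentre in the product as drawn. The transition state has the endo shape. All barriers rest on electronic energies from B3LYP-D3(BJ)/def2-SVP; nothing was optimised in a solvent model: the gas-phase geometries are kept, and the energy in such a model is computed on them as they are; a barrier is counted from the separated molecules. The barrier of this step is 19.9 kcal/mol in the gas phase, 22.9 kcal/mol in a conductor-like polarizable continuum model of acetonitrile, a shift of +3.0 kcal/mol with the change of medium. With 63 steps of this class counted, a median shift of +3.7 kcal/mol is found, and a span of +2.4 kcal/mol to +4.8 kcal/mol for eight of ten; this step belongs to those counted and lies within that span. With a further step of the class in view, add 3.7 kcal/mol to the value in the gas phase, and the result estimates that step's barrier in the conductor-like model of acetonitrile; that estimate has a margin of 1.3 kcal/mol (so far does the span reach from its median); that margin is on the change of medium alone. Taking this step as the case, 19.9 kcal/mol plus 3.7 kcal/mol is 23.6 kcal/mol; computed in the conductor-like model of acetonitrile, the barrier is 22.9 kcal/mol, a distance of 0.7 kcal/mol, inside the margin; with nothing added the gap would be 3.0 kcal/mol.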